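What the forecaster could see was the drawn structures and the list of bonds that change. No energy, no length and no charge from the calculation was open to it. The questions left open from the drawing alone are how high the barrier stands, how long the two breaking bonds are at the saddle point, and where along the path that point lies. The step as drawn is `C[C:4]1=[C:2](c2ccoc2)[CH2:8][C:9](=[O:1])[CH2:3]1>>C[C:4]([C:2](c1ccoc1)=[CH2:8])=[CH2:3].[C-:9]#[O+:1]`.

As drawn, from left to right, this step is a cheletropic loss of carbon monoxide from a cyclic ketone to a diene.

The reactant `C[C:4]1=[C:2](c2ccoc2)[CH2:8][C:9](=[O:1])[CH2:3]1` is a five-membered ring. C9 carries the carbonyl oxygen O1 and is bonded to the two methylene carbons C8 and C3. Across the ring from C9 stands the C2-C4 double bond, with the furyl ring on C2 and the methyl group on C4. Two bonds break, C8-C9 and C3-C9, so C9 leaves the ring with O1 as carbon monoxide, `[C-]#[O+]`. C8-C2 rises to a double bond, C4-C3 rises to a double bond, and C2-C4 drops to a single bond. The diene `[CH2:3]=[C:4](C)[C:2](=[CH2:8])c1ccoc1` keeps the furyl ring on C2 and the methyl group on C4, with C8 and C3 as its two methylene ends.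

The forecaster reasoned that two strong single bonds would have to stretch before the conjugation of the diene and the triple bond of carbon monoxide could pay back the cost. It expected the methyl and furyl groups to trim the barrier a little by stabilizing the emerging diene. The two breaking bonds should stretch unequally. The forecaster argued that the furyl ring on C2 would conjugate with the new C2-C8 double bond as it forms. It expected C8-C9 to be the longer of the two at the saddle point, and both should be far stretched. The forecaster pictured a central transition state, with the ring still largely intact and both bonds partly broken.

The calculation can now speak to these points, beginning with the energy. Energies are given in electronic energy at ωB97M-V/def2-TZVP//B3LYP-D3(BJ)/def2-SVP in the gas phase, unless something else is named, and a barrier is counted from the reactant at its lowest located minimum. Across the step as drawn the calculation has a reaction energy in electronic energy between the separate, relaxed molecules of the two sides at ωB97M-V/def2-TZVP//B3LYP-D3(BJ)/def2-SVP in the gas phase that comes to 27.8 kcal/mol. For the crossing itself it finds a barrier of 58.8 kcal/mol in electronic energy above the reactant at its lowest located minimum at ωB97M-V/def2-TZVP//B3LYP-D3(BJ)/def2-SVP in the gas phase. The blind forecast of 44.0 kcal/mol for the barrier in electronic energy above the reactant at its lowest located minimum at ωB97M-V/def2-TZVP//B3LYP-D3(BJ)/def2-SVP in the gas phase came out 14.8 kcal/mol too low.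

Now the bond C8-C9. The optimised structures have C8-C9 at 1.53 Å at the reactant end of the path and C8-C9 at 2.08 Å at the transition state. The forecast of 2.28 Å for C8-C9 came out 0.20 Å too long.

The other breaking bond, C3-C9, goes from C3-C9 at 1.53 Å at the reactant end of the path to C3-C9 at 2.17 Å at the transition state. The forecast of 2.15 Å for C3-C9 came out 0.02 Å too short, which counts as a hit. The guess that C8-C9 would be the longer of the two at the saddle point did not hold.

The electronic side of the step remains. By bond order is meant the Wiberg bond order in the IAO basis, by charge the IAO charge, at B3LYP-D3(BJ)/def2-SVP. On the departing carbon the computed values are 0.40 e on C9 at the reactant end of the path and 0.20 e on C9 at the transition state. Its ring neighbour C8 has -0.30 e on C8 at the reactant end of the path and -0.27 e on C8 at the transition state, and the neighbour C3 has -0.30 e on C3 at the reactant end of the path and -0.28 e on C3 at the transition state. The breaking pair shows a C8-C9 bond order of 0.43 and a C3-C9 bond order of 0.38. Within the carbon frame of the diene the calculation has a C8-C2 bond order of 1.37, a C4-C3 bond order of 1.44 and a C2-C4 bond order of 1.32. The departing carbonyl unit shows a C9-O1 bond order of 2.24.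

How far have the bonds come? C8-C9 stands at 56% of its change in bond order, and C3-C9 stands at 61% of its change in bond order. On average the two breaking bonds stand at 59% of their change in bond order. Along the path the bonds change in one stage. The blind forecast that the transition state would be central holds: the saddle point is central.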